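Look at the drawing with me: `CS(=O)(=O)/[CH:3]=[CH:7]/[CH:8]=[CH2:5].CCOC(=O)[C:2]#[CH:1]>>CCOC(=O)[C:2]1=[CH:1][C@@H:3](S(C)(=O)=O)[CH:7]=[CH:8][CH2:5]1`. What sits on the reacting atoms? C3 carries the methylsulfonyl group and one hydrogen, C5 is a bare methylene end, and C7 and C8 join those two ends. On the alkyne, C2 carries the ethyl ester group and C1 carries a hydrogen. Which bonds must form? C5-C2 forms, and C3-C1 forms as well. Inside the old chain, C8-C7 rises to a double bond, while C7-C3 and C5-C8 each drop to a single bond. C2-C1, a triple bond in the alkyne, is a double bond in the ring. At the transition state of the calculation, the reacting atoms form a ring of six atoms.

The step drawn here, read from left to right, is a Diels-Alder reaction with an alkyne as the dienophile.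

Turning an acyl group about its bond to the alkyne carbon can give more than one saddle point, and only one of them is given here, so its barrier is not shown to be the lowest; in a check of twelve reactions of ester and ketone alkynes (b3lyp-d3bj with def2-svp, three starts each, one group turned) two or three were found, the next about as high as the lowest on ten.

So how high should you set the barrier from the structures alone? The forecaster reasoned that the methylsulfonyl group on C3 makes the diene electron-poor and that the ester group on C2 does the same for the alkyne. It thought this pairing mismatched, so the barrier should exceed that of a plain diene with the same alkyne. The forecaster also reasoned that the linear alkyne must bend on the way up, and that this would add to the cost. And the energy released? The forecaster argued that two pi bonds become two sigma bonds and that an alkyne should release more energy than an alkene. The step should then be strongly exothermic in electronic energy.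

Before any number, fix the convention: unless something else is named, an energy here is an electronic energy at ωB97M-V/def2-TZVP on geometries from B3LYP-D3(BJ)/def2-SVP in the gas phase and a barrier is counted from the separated molecules. Now the climb itself. The calculation gives a 16.9 kcal/mol barrier above the separated molecules, in electronic energy at ωB97M-V/def2-TZVP//B3LYP-D3(BJ)/def2-SVP in the gas phase. The blind forecast of 25.0 kcal/mol for the barrier in electronic energy above the separated molecules at ωB97M-V/def2-TZVP//B3LYP-D3(BJ)/def2-SVP in the gas phase turned out 8.1 kcal/mol too high.

But where do you start counting? The two partners can also sit together as a complex, a minimum of its own, and counting from there you get a 20.6 kcal/mol barrier above the complex of the two partners, in electronic energy at ωB97M-V/def2-TZVP//B3LYP-D3(BJ)/def2-SVP in the gas phase. How far apart do the two zeros lie? Counted from the complex of the two partners the barrier in electronic energy at B3LYP-D3(BJ)/def2-SVP in the gas phase is 7.5 kcal/mol higher than counted from the separated molecules. The depth of the complex is no sharp number here: in a double-zeta basis close partners borrow each other's basis functions, and that lowers both the complex and the transition state by a few kcal/mol against the separated molecules.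

What happens when you change the method? Keeping the structures of the saddle point and of the minima on both sides as B3LYP-D3(BJ)/def2-SVP gave them, the barrier in electronic energy above the separated molecules in the gas phase is 9.3 kcal/mol at B3LYP-D3(BJ)/def2-SVP, 19.4 kcal/mol at B3LYP/6-31G(d), 14.4 kcal/mol at M06-2X/6-311+G(d,p), 14.2 kcal/mol at ωB97X-D/def2-SVP and 16.9 kcal/mol at ωB97M-V/def2-TZVP. How far does each method move the number? With B3LYP-D3(BJ)/def2-SVP as the reference, B3LYP/6-31G(d)//B3LYP-D3(BJ)/def2-SVP gives a barrier, counted from the separated molecules, that is 10.1 kcal/mol higher, in electronic energy in the gas phase. Take the next method: with B3LYP-D3(BJ)/def2-SVP as the reference, M06-2X/6-311+G(d,p)//B3LYP-D3(BJ)/def2-SVP gives a barrier, counted from the separated molecules, that is 5.1 kcal/mol higher, in electronic energy in the gas phase. Then the third: with B3LYP-D3(BJ)/def2-SVP as the reference, ωB97X-D/def2-SVP//B3LYP-D3(BJ)/def2-SVP gives a barrier, counted from the separated molecules, that is 4.9 kcal/mol higher, in electronic energy in the gas phase.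

And the surroundings, which come last? At B3LYP-D3(BJ)/def2-SVP, in electronic energy, a conductor-like polarizable continuum model of acetonitrile in place of the gas phase raises the barrier, counted from the separated molecules, by 2.0 kcal/mol. Stay with that solvent a moment: at B3LYP-D3(BJ)/def2-SVP, in electronic energy, the SMD (solvation model based on density) continuum model of acetonitrile in place of the gas phase raises the barrier, counted from the separated molecules, by 1.2 kcal/mol. Now swap the solvent: at B3LYP-D3(BJ)/def2-SVP, in electronic energy, a conductor-like polarizable continuum model of toluene in place of the gas phase raises the barrier, counted from the separated molecules, by 1.2 kcal/mol. Its second model completes the set: at B3LYP-D3(BJ)/def2-SVP, in electronic energy, the SMD (solvation model based on density) continuum model of toluene in place of the gas phase moves the barrier, counted from the separated molecules, by 0.9 kcal/mol: the two values count as about the same.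

Where does the step lead?

The path closes with a -66.4 kcal/mol reaction energy between the minima at the two ends of the path, in electronic energy at ωB97M-V/def2-TZVP//B3LYP-D3(BJ)/def2-SVP in the gas phase. Its two ends also show a -68.2 kcal/mol reaction energy between the minima at the two ends of the path, in electronic energy at B3LYP-D3(BJ)/def2-SVP in the gas phase. The separate molecules give a -70.9 kcal/mol reaction energy between the separate, relaxed molecules of the two sides, in electronic energy at ωB97M-V/def2-TZVP//B3LYP-D3(BJ)/def2-SVP in the gas phase. The blind forecast of -45.0 kcal/mol for the reaction energy in electronic energy between the separate, relaxed molecules of the two sides at ωB97M-V/def2-TZVP//B3LYP-D3(BJ)/def2-SVP in the gas phase turned out 25.9 kcal/mol too high.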